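In `COC(=O)CS(=O)(=O)[N:7]=[S@@:6](C)[CH2:1][CH3:5]>>[CH2:5]=[CH2:1].COC(=O)CS(=O)(=O)[NH:7][S:6]C`, H5-N7 has to form, and H5-C5 and C1-S6 have to break. The one starting molecule has two sulfur atoms. S6, drawn as a stereocentre, carries a methyl group, an ethyl group and N7, with a double bond drawn between S6 and N7. The ethyl group sits on S6 through its methylene carbon C1, and H5 is one of the three hydrogens on its end carbon C5. The path of H5 runs from C5 to N7, along the chain C5, C1, S6, N7. N7 carries a sulfonyl group as well. The sulfur of that group is joined to a methylene carbon, which carries a methyl ester. Two molecules come out. C5-C1 rises to a double bond, and these two carbons leave as ethene. In the other product N7 bears the former H5 and is joined to S6 by a single bond, and S6 bears the methyl group and N7.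

The numbers of 40 reactions of our own computing, each, as drawn, a syn elimination of a sulfilimine over five centres, the nitrogen taking the beta hydrogen, giving an alkene and a sulfenamide, stand together on a card (a summary in numbers, counted over reactions of one class) of this reaction's class; they all start from an N-acylsulfilimine with an ethyl group or a tert-butyl group on sulfur, or an N-sulfonylsulfilimine with an ethyl group or a tert-butyl group on sulfur. At ωB97M-V/def2-TZVP//B3LYP-D3(BJ)/def2-SVP in the gas phase, all energies are electronic; a barrier counts from the minimum at the reactant end of the path. The barriers on the card centre on a median of 33.9 kcal/mol and, for eight of ten, stay between 30.0 kcal/mol and 35.7 kcal/mol. Estimating each member by the median of all the others gives a mean absolute error of 1.7 kcal/mol, and 70% of the members come out within two kcal/mol. Without this reaction in the count the card's median, its estimate, is 33.7 kcal/mol. 36.1 kcal/mol is the barrier from this reaction's own calculation. Of the card's barriers eight in ten fill a range, and this one lies over its upper end. The estimate stands 2.4 kcal/mol too low, which is larger than the 1.7 kcal/mol that the card errs by on the mean. At the saddle point, the card has H5-N7 between 1.40 Å and 1.47 Å in eight of ten reactions and estimates 1.43 Å; calculated: 1.38 Å; the card has H5-C5 between 1.25 Å and 1.30 Å in eight of ten reactions and estimates 1.28 Å; calculated: 1.32 Å; the card has C1-S6 between 2.39 Å and 2.55 Å in eight of ten reactions and estimates 2.41 Å; calculated: 2.43 Å.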